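The bonds to account for in `C[n:2]1[n:5][n:1][c:6](-c2cccc(C(F)(F)F)c2)[n:4]1>>C[N-:2][N+:4]#[C:6]c1cccc(C(F)(F)F)c1.[N:5]#[N:1]` are these: C6-N1 and N2-N5 break, and C6-N4 and N5-N1 end up drawn as triple bonds in the products. Nothing forms between atoms that start out unbonded.

The step drawn here, read from left to right, is a loss of dinitrogen from a 2,5-disubstituted tetrazole to a nitrile imine.

Now the structures, for when I come back to this. The reactant, `C[n:2]1[n:5][n:1][c:6](-c2cccc(C(F)(F)F)c2)[n:4]1`, is a five-membered ring of four nitrogens and one carbon. Going round it by label gives N2, N5, N1, C6, N4 and back to N2. It has two substituents. A methyl group stands on N2, and C6 carries a phenyl ring with a trifluoromethyl group in the meta position. N1, N4 and N5 carry no substituent at all.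

Next, the reacting atoms one at a time. N2 has the methyl group and two ring neighbours, N5 and N4. C6 has the aryl group and two ring neighbours, N1 and N4. N4 stands between N2 and C6, and it is the one ring atom bonded to both of them. On the other side of the ring, N5 and N1 are bonded to each other, with N5 next to N2 and N1 next to C6.

Cutting C6-N1 and N2-N5 takes the ring apart at two places. The two atoms between the cuts, N5 and N1, leave as dinitrogen, `N#N`. What stays behind is an open chain, `C[N-:2][N+:4]#[C:6]c1cccc(C(F)(F)F)c1`, running from the methyl group through N2 and N4 to C6 and on to the aryl group. It is drawn with a formal negative charge on N2 and a formal positive charge on N4. The methyl group stays on N2 and the aryl group stays on C6, and neither breaking bond touches a substituent. So one molecule goes in and two come out, with the same atoms on both sides.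

C6-N1 and N2-N5 break in the same step as drawn, and the path was traced from the saddle point down to both ends. What I want from it is how far these two bonds have come at the saddle point, and where that places this step among the others of its class.

Counted from the minimum at the reactant end of the path, the energies are electronic, at B3LYP-D3(BJ)/def2-SVP in the gas phase; how far a bond has come is measured by the share made of its change in Wiberg bond order from end to end of the path. 44.6 kcal/mol up to the saddle point, +26.1 kcal/mol from end to end of the path. The saddle point has C6-N1 at 1.83 Å (bond order 0.50) and N2-N5 at 2.18 Å (bond order 0.32). There the two breaking bonds have come 69% of their way on the mean; in its class, 256 steps computed alike, the median is 68% and eight of ten lie between 67% and 70%: this step lies at the upper edge of that span, within a point of its end. These steps split at their median reaction energy, +19.1 kcal/mol: the less uphill half has its saddle points at a median of 68%, the other half at 68%: within a point of each other: in this class the two halves do not part; this step is of the more uphill half. Three classes, computed alike and ordered by their median reaction energies, each with that median and, behind it, the median of how far the bonds have come at its saddle points: 97 steps of the kind a gas-phase shift of a hydrogen from oxygen to silicon within the Lewis adduct of a silylene with a single water or alcohol molecule, the second half of the insertion into the O-H bond: -55.3 kcal/mol, 60%; 470 steps of the kind a 1,3-dipolar cycloaddition of an azide to an alkene: -20.4 kcal/mol, 35%; this step's own class, 256 steps: +19.1 kcal/mol, 68%. In this step's class the bonds have come within 2 points of the class's median in eight of ten or more of the steps: so much to allow for on a next step of the class.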